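`CC(C)[C:1](=[CH2:4])[CH2:8][S@@:3](C)=[O:7]`

A: Five reacting atoms form the ring at the transition state: C4, C1, C8, S3 and O7. The step as drawn is `CC(C)[C:1](=[CH2:4])[CH2:8][S@@:3](C)=[O:7]>>CC(C)[C:1]([CH2:4][O:7][S:3]C)=[CH2:8]`.
B: Read the left side for me.
A: S3 carries a methyl group and O7, and C8 ties it to C1. C1 also bears an isopropyl group and the double bond to C4.
B: And the changes from left to right?
A: C4-O7 forms and C8-S3 breaks. C1-C8 rises to a double bond, C4-C1 drops to a single bond, and S3-O7 drops to a single bond.
A: As drawn, from left to right, this step is a [2,3]-sigmatropic rearrangement of an allylic sulfoxide or selenoxide (the Mislow-Evans type).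
B: Then what is open? How high is the saddle point, and does that figure move with the kind of energy? From where is it counted? Where does the step end?
A: Take the height. What follows is electronic energy at ωB97M-V/def2-TZVP on geometries from B3LYP-D3(BJ)/def2-SVP in the gas phase wherever nothing else is named, with each barrier counted from the reactant at its lowest located minimum. The calculation finds a barrier in electronic energy above the reactant at its lowest located minimum at ωB97M-V/def2-TZVP//B3LYP-D3(BJ)/def2-SVP in the gas phase that comes to 28.2 kcal/mol.
B: Now the zero-point energy?
A: Here the step shows a barrier in electronic energy with zero-point energy above the reactant at its lowest located minimum at ωB97M-V/def2-TZVP//B3LYP-D3(BJ)/def2-SVP in the gas phase that comes to 27.2 kcal/mol.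
B: And enthalpy?
A: Next comes a barrier in enthalpy above the reactant at its lowest located minimum at ωB97M-V/def2-TZVP//B3LYP-D3(BJ)/def2-SVP in the gas phase that comes to 26.9 kcal/mol. Going from electronic energy to enthalpy at B3LYP-D3(BJ)/def2-SVP in the gas phase lowers the barrier, counted from the reactant at its lowest located minimum, by 1.3 kcal/mol.
B: Free energy, in the harmonic treatment?
A: The saddle point stands at a barrier in free energy (harmonic, 1 atm) above the reactant at its lowest located minimum at ωB97M-V/def2-TZVP//B3LYP-D3(BJ)/def2-SVP in the gas phase that comes to 28.2 kcal/mol. Going from electronic energy to free energy (harmonic, 1 atm) at B3LYP-D3(BJ)/def2-SVP in the gas phase moves the barrier, counted from the reactant at its lowest located minimum, by 0.0 kcal/mol, which counts as about the same.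
B: The low modes can be treated after Grimme as well. What then?
A: That treatment brings a barrier in free energy (low modes after Grimme, 1 atm) above the reactant at its lowest located minimum at ωB97M-V/def2-TZVP//B3LYP-D3(BJ)/def2-SVP in the gas phase that comes to 27.7 kcal/mol.
B: Those two free energies carry a pressure as their standard state. What does the term mean?
A: The standard state of a free energy for dissolved species is the reference concentration at which each species is taken to stand. For the harmonic treatment the step has a barrier in free energy (harmonic, 1 M) above the reactant at its lowest located minimum at ωB97M-V/def2-TZVP//B3LYP-D3(BJ)/def2-SVP in the gas phase that comes to 28.2 kcal/mol. After Grimme it has a barrier in free energy (low modes after Grimme, 1 M) above the reactant at its lowest located minimum at ωB97M-V/def2-TZVP//B3LYP-D3(BJ)/def2-SVP in the gas phase that comes to 27.7 kcal/mol.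
B: From where has all this been counted?
A: Each of these barriers starts at the reactant at its lowest located minimum.
B: Is there a second starting point?
A: The minimum at the reactant end of the path is one of its own. Counted from there, the saddle point lies at a barrier in electronic energy above the minimum at the reactant end of the path at ωB97M-V/def2-TZVP//B3LYP-D3(BJ)/def2-SVP in the gas phase that comes to 27.7 kcal/mol.
B: Where does the step lead?
A: The calculation gives a -9.7 kcal/mol reaction energy in electronic energy between the minima at the two ends of the path at B3LYP-D3(BJ)/def2-SVP in the gas phase. The step ends with a 2.1 kcal/mol reaction energy in electronic energy between the minima at the two ends of the path at ωB97M-V/def2-TZVP//B3LYP-D3(BJ)/def2-SVP in the gas phase.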